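`CC[C@@H:6]1[CH2:1][C:3](C(F)(F)F)=[N:2]1>>CC/[CH:6]=[N:2]/[C:3](C(F)(F)F)=[CH2:1]`

`CCC(=O)[C@H:6]1[CH2:1][C:3](C(F)(F)F)=[N:2]1>>CCC(=O)/[CH:6]=[N:2]/[C:3](C(F)(F)F)=[CH2:1]`

Read from left to right, both reactions drawn here are of one class: each is a four-electron ring opening of a 1-azetine.

A single change separates the two structures: the group on C6 is an ethyl group in the ethyl member and a propanoyl group in the propanoyl member. Each reactant is a four-membered ring of C1, C3, N2 and C6. C1 is a methylene carbon, C3 carries a trifluoromethyl group and is double-bonded to N2, and C6 carries one hydrogen, closes the ring through its bonds to N2 and C1, and is a stereocentre. In both members C1-C6 breaks, and no new bond forms. C3-N2 drops to a single bond, while C1-C3 and N2-C6 each rise to a double bond. The changed group stands directly on C6, an atom that loses its bond to C1 and whose bond to N2 gains double-bond character. In the propanoyl member, the carbonyl carbon of the group is the atom attached to C6, and the carbonyl stays intact in the product. Each product is an open chain: C1 is a terminal methylene end double-bonded to C3, which keeps the trifluoromethyl group, and N2 joins C3 to C6, which carries one hydrogen and the changed group.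

Both kinds of energy are asked on one set of geometries, optimised at B3LYP-D3(BJ)/def2-SVP, with the harmonic frequencies from there; both members' barriers are counted from the reactant at its lowest located minimum; no lower barrier is named where the two lie within 1.0 kcal/mol; every barrier below is computed at B3LYP-D3(BJ)/def2-SVP in the gas phase; 298.15 K and 1 atm, ideal gas, are the conditions of the free energies. The barriers in electronic energy are 31.1 kcal/mol for the ethyl member and 31.7 kcal/mol for the propanoyl member: 0.6 kcal/mol apart, and so too close to call. For the ethyl member the barrier in free energy is 28.6 kcal/mol, for the propanoyl member it is 29.8 kcal/mol; between the two lies a gap of 1.2 kcal/mol, the ethyl member being the lower. The change from electronic energy to free energy moves the ethyl member's barrier by -2.5 kcal/mol and the propanoyl member's by -1.9 kcal/mol; with its sign, as the propanoyl member's barrier less the ethyl member's, the gap reads +0.6 kcal/mol and then +1.2 kcal/mol: a move of 0.6 kcal/mol. Taking the counted pairs of the class together, 399 pairs of 336 reactions, 1.6 kcal/mol is the median size of a barrier's move and 0.3 kcal/mol that of a gap's; eight of ten gaps move by 0.7 kcal/mol or less; the order that is called in electronic energy, in 266 pairs, stands in free energy in 251, is turned round in none and is too close to call in 15; the count holds this pair too. Where a further pair of the class comes in, the gap in free energy is usually found within 0.7 kcal/mol of the gap in electronic energy; the barriers themselves move at least twice as far: 1.6 kcal/mol in the median against 0.3 kcal/mol; these numbers are on the change of the kind of energy alone, not on how true the harmonic treatment is. This pair's gap moves by 0.6 kcal/mol, within the 0.7 kcal/mol that eight of ten keep; too close to call in electronic energy, the pair's order is called in free energy: the ethyl member has the lower barrier.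

How often such an estimate holds was counted on some computed cases of the class; for further cases it may hold less often.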